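Faced with `[H]/N=[C:8](/C)[CH2:7]CC.C[OH:4]>>[H]/N=[C:8](/C)[O:4]C.CC[CH3:7]`, the forecaster thought of an exchange across four centres. What has to be known before any estimate? First, who bears what. Partner A is `C[OH:4]`, which bears O4 and H4, and partner B is `[H]/N=[C:8](/C)[CH2:7]CC`, which bears C7 and C8. In partner B, C8 carries the nitrogen through a double bond, a methyl group and the chain that starts at C7. In partner A, O4 carries a methyl group and H4. Then, what changes: C8-O4 forms, C7-H4 forms, H4-O4 breaks and C7-C8 breaks.

What might such a step cost, and what might its saddle point look like? The forecaster reasoned that the bond lost was a plain carbon-carbon sigma bond and not a bond to a heteroatom. It reasoned that C7 was a primary alkyl carbon with no group able to stabilise negative or radical character. The forecaster thought that C8 should be only mildly electrophilic. The forecaster expected a carbanion-like end taking up a proton in a four-membered arrangement to be about as unfavourable as a four-centre process could be. It concluded that the barrier should exceed anything a polar addition-elimination would show. The forecaster expected C7-C8 to be stretched at the saddle point yet still unsevered, and it expected C8-O4 to be partly made. The forecaster judged that breaking and forming would be advanced to a like degree, so it expected a saddle point lying centrally between reactant and product.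

Now the calculation, and first the question of whether one saddle point is enough. The path has a single stage. Its saddle point has a single imaginary frequency of 1637i cm-1. Which atoms carry that motion? H4-O4 makes up 50% of the stretching of the four forming and breaking bonds in the imaginary mode, and C7-H4 makes up 49% of the stretching of the four forming and breaking bonds in the imaginary mode. C7-C8 makes up 1% of the stretching of the four forming and breaking bonds in the imaginary mode, and C8-O4 makes up 0% of the stretching of the four forming and breaking bonds in the imaginary mode.

How high does the path climb? Any height needs its terms named, and here energies are given in electronic energy at ωB97M-V/def2-TZVP//B3LYP-D3(BJ)/def2-SVP in the gas phase, unless something else is named, and a barrier is counted from the separated molecules. The barrier in electronic energy above the separated molecules in the gas phase, always with the saddle point and the minima on both sides as optimised at B3LYP-D3(BJ)/def2-SVP, comes to 71.1 kcal/mol at B3LYP-D3(BJ)/def2-SVP, 80.9 kcal/mol at M06-2X/def2-TZVP and 80.7 kcal/mol at ωB97M-V/def2-TZVP. The blind forecast of 68.0 kcal/mol for the barrier in electronic energy above the separated molecules at ωB97M-V/def2-TZVP//B3LYP-D3(BJ)/def2-SVP in the gas phase lies 12.7 kcal/mol under the calculated value. What of the two ends of the step? They are separated by a reaction energy in electronic energy between the separate, relaxed molecules of the two sides at ωB97M-V/def2-TZVP//B3LYP-D3(BJ)/def2-SVP in the gas phase that comes to -7.0 kcal/mol. And who pays for the climb? The 32.9 kcal/mol of electronic energy to distort partner A, the 58.3 kcal/mol of electronic energy to distort partner B and the electronic interaction energy of -20.1 kcal/mol between them add up to the barrier of 71.1 kcal/mol in electronic energy above the separated molecules at B3LYP-D3(BJ)/def2-SVP in the gas phase. The electronic distortion energy of partner A at B3LYP-D3(BJ)/def2-SVP in the gas phase, 32.9 kcal/mol, is smaller than that of partner B, 58.3 kcal/mol.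

Next, the geometry, beginning with the carbon-carbon bond that has to go. The optimised structure has a C7-C8 distance of 1.51 Å at the reactant end of the path and a C7-C8 distance of 2.13 Å at the transition state. The forecast of 2.15 Å for C7-C8 is 0.02 Å longer than the calculated value and counts as a hit. What about the carbon-oxygen bond that has to form? Here the path has a C8-O4 distance of 1.36 Å at the product end of the path and a C8-O4 distance of 1.97 Å at the transition state. The forecast of 1.95 Å for C8-O4 is 0.02 Å shorter than the calculated value and counts as a hit. The hydrogen has to pass from O4 to C7, so both of its bonds need checking. Its old bond shows an H4-O4 distance of 0.98 Å at the reactant end of the path and an H4-O4 distance of 1.29 Å at the transition state. Its new bond shows a C7-H4 distance of 1.34 Å and a C7-H4 distance of 1.10 Å at the product end of the path.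

Lengths alone leave one question open, and it needs a definition: bond orders are Wiberg bond orders in the IAO basis and charges are IAO charges, at B3LYP-D3(BJ)/def2-SVP. Does charge pass between the molecules? Partner B has given up 0.12 e of charge at the transition state, and partner A has taken up 0.12 e of charge at the transition state. How far has each bond come? The bond order of H4-O4 at the transition state, 0.33, and that of C7-C8, 0.32, are about the same, and the bond order of C7-H4 at the transition state, 0.41, is larger than that of C8-O4, 0.34. Set against each bond's whole change, C7-C8 stands at 68% of its change in bond order at the transition state, and H4-O4 stands at 58% of its change in bond order. For the two bonds being made, C7-H4 stands at 43% of its change in bond order, and C8-O4 stands at 32% of its change in bond order. By this measure breaking runs ahead of forming, whereas the forecaster had expected them to be advanced to a like degree. Across the four bonds the calculation has a synchronicity of 0.83 at the transition state. The four forming and breaking bonds have made 50% of their change in bond order on average at the transition state. The blind forecast that the transition state would be central holds: the saddle point is central.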